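`Br[C:5]#[N+:8][O-:1].C/[N:9]=[CH:2]/c1cccc(OC(F)(F)F)c1`

Which number is the barrier of this step, when one saddle point seems to carry several of them?

Let us start with the ring of five atoms in which the bonds change: O1, N8, C5, N9 and C2. Here is the reaction as drawn: `Br[C:5]#[N+:8][O-:1].C/[N:9]=[CH:2]/c1cccc(OC(F)(F)F)c1>>C[N:9]1[C:5](Br)=[N:8][O:1][C@@H:2]1c1cccc(OC(F)(F)F)c1`. One molecule brings the chain O1, N8, C5, with bromine on C5. The other brings the double bond between N9 and C2, with a methyl group on N9 and, on C2, a phenyl ring that bears the trifluoromethoxy group. The new bonds are C5-N9 and O1-C2, N9-C2 drops to a single bond, and C5-N8 drops from a triple to a double bond.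

The step drawn here, read from left to right, is a 1,3-dipolar cycloaddition of a nitrile oxide to an imine.

So we have two questions to settle. How high does the saddle point stand, and what happens to that height when the kind of energy or the zero of the count is changed?

Let us fix the convention: here the level is ωB97M-V/def2-TZVP//B3LYP-D3(BJ)/def2-SVP in the gas phase, energies are told in electronic energy and a barrier is measured from the separated molecules, save where something else is named. On that footing the calculation gives a 7.5 kcal/mol barrier in electronic energy above the separated molecules at ωB97M-V/def2-TZVP//B3LYP-D3(BJ)/def2-SVP in the gas phase.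

Now walk through the kinds of energy, one at a time. Zero-point energy comes next, and the step then shows a 7.9 kcal/mol barrier in electronic energy with zero-point energy above the separated molecules at ωB97M-V/def2-TZVP//B3LYP-D3(BJ)/def2-SVP in the gas phase. With enthalpy, the step has a 7.4 kcal/mol barrier in enthalpy above the separated molecules at ωB97M-V/def2-TZVP//B3LYP-D3(BJ)/def2-SVP in the gas phase. Free energy is the next kind, and there the saddle point carries a 20.2 kcal/mol barrier in free energy (harmonic, 1 atm) above the separated molecules at ωB97M-V/def2-TZVP//B3LYP-D3(BJ)/def2-SVP in the gas phase. The treatment of the low modes is a further choice, which brings a 20.9 kcal/mol barrier in free energy (low modes after Grimme, 1 atm) above the separated molecules at ωB97M-V/def2-TZVP//B3LYP-D3(BJ)/def2-SVP in the gas phase.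

One choice remains. The standard state of a free energy for dissolved species is the reference concentration at which each species is taken to be present. On that reference, the harmonic treatment gives an 18.3 kcal/mol barrier in free energy (harmonic, 1 M) above the separated molecules at ωB97M-V/def2-TZVP//B3LYP-D3(BJ)/def2-SVP in the gas phase. The treatment after Grimme gives a 19.0 kcal/mol barrier in free energy (low modes after Grimme, 1 M) above the separated molecules at ωB97M-V/def2-TZVP//B3LYP-D3(BJ)/def2-SVP in the gas phase.

From where is the barrier counted, though? Up to here the zero has been the separated molecules. The two partners also form a complex, a minimum at the reactant end of the path. Counted from that complex, the step has a 14.1 kcal/mol barrier in electronic energy above the complex of the two partners at ωB97M-V/def2-TZVP//B3LYP-D3(BJ)/def2-SVP in the gas phase. Counted from the complex of the two partners the barrier in electronic energy at B3LYP-D3(BJ)/def2-SVP in the gas phase is 8.3 kcal/mol higher than counted from the separated molecules. The depth of the complex is no sharp number here: in a double-zeta basis close partners borrow each other's basis functions, and that lowers both the complex and the transition state by a few kcal/mol against the separated molecules.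

Where does the step lead? It ends in the ring of `CN1C(Br)=NO[C@@H]1c1cccc(OC(F)(F)F)c1`. The step has a reaction energy of -43.5 kcal/mol in electronic energy between the minima at the two ends of the path at ωB97M-V/def2-TZVP//B3LYP-D3(BJ)/def2-SVP in the gas phase. The calculation also gives a reaction energy of -34.4 kcal/mol in electronic energy between the minima at the two ends of the path at B3LYP-D3(BJ)/def2-SVP in the gas phase.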